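How high is the barrier when an aryl amide turns about its carbon-nitrogen bond? Take the drawings first, and take them slowly. Here is molecule A, `c1cc([N+](=O)[O-])cc(c1)/[CH:2]=[CH:4]/[C:6]([NH:1][c:8]1[cH:7]cnc2c1ccc(c2)Cl)=[O:5]`, and here is molecule B, `c1(cn(Cc2ccc(Cl)cc2)c2ccccc21)[C:13]([C:15](=[O:12])[NH:11][c:14]1[cH:9]cno1)=[O:10]`. The step, each time, is a rotation around the carbon-nitrogen bond of an N-aryl amide. Both drawings put a carbonyl carbon on a nitrogen that bears one hydrogen and one aromatic ring, and that shared unit is where your eye belongs. Then read outward from it. In molecule A, the carbonyl carbon C6 is bonded to the alkene carbon C4, which leads through C2 to a nitrophenyl ring, and N1 is bonded to C8 of a chloroquinoline. In molecule B, the carbonyl carbon C15 is bonded to C13, itself a carbonyl carbon bearing O10 and attached to an indole with a chlorobenzyl group on its ring nitrogen, while N11 is bonded to C14 of an isoxazole ring. Keep O10 in mind: molecule A has an alkene carbon where molecule B has this second carbonyl.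

OrbMol v2 (a neural network potential) yielded the coordinates and energies. Begin with molecule A and follow the atoms on N1. The side of O5 of molecule A is held by C8 in the form it leaves and by H1 in the form it reaches. The torsion O5-C6-N1-H1 of molecule A is about 180° in the form it leaves, 74° in the transition structure and about 5° in the form it reaches. The torsion O5-C6-N1-C8 of molecule A goes from about 0° in the form it leaves to -63° in the transition state and to about -165° in the form it reaches. What do the two groups do on the way? At the saddle point both groups on N1 of molecule A lean toward O5, one on each face of the carbonyl plane. What happens to the axis itself? C6-N1 of molecule A is 1.38 Å in the form it leaves, 1.45 Å in the transition state and 1.38 Å in the form it reaches. And the nitrogen? The sum of the three bond angles at N1 of molecule A goes from 360° in the form it leaves to about 345° at the saddle point and to 359° in the form it reaches. Turn now to the ring on N1. At the transition state the tilt about N1-C8, counted from flat, of molecule A comes to about 20°; it is about 0° in the form it leaves and about 35° in the form it reaches. Gas-phase electronic energy is meant, measured from the starting form. On that scale you find a climb of 14.3 kcal/mol to the saddle point for molecule A. One starting conformer of each molecule was followed. Now count the whole trip: the end of molecule A lies 2.3 kcal/mol above the start, and from that end you face a barrier of 12.0 kcal/mol for the way back of molecule A. The potential stands in for ωB97M-V in def2-TZVPD.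

Now run the same reading on molecule B, this time with the second carbonyl in view. C14 and H11 of molecule B trade places: C14 is on the side of O12 in the form it leaves, H11 in the form it reaches. The dihedral angle O12-C15-N11-H11 of molecule B moves from about -175° through 72° in the transition structure to about 0°. At the transition state C14 and H11 of molecule B straddle the carbonyl plane and lean toward O12. Does the axis respond in the same way? C15-N11 of molecule B is 1.36 Å in the form it leaves, 1.44 Å at the transition state and 1.37 Å in the form it reaches. And O10? At the saddle point the distance H11···O10 of molecule B comes to 3.5 Å; it is 2.1 Å in the form it leaves and 3.9 Å in the form it reaches. A turn about C15-C13 of molecule B comes with the motion. In the form it leaves the departure from flat about C15-C13 of molecule B is about 5°, at the saddle point about 35°, in the form it reaches about 55°. The group joined through N11-C14 of molecule B turns as well. The tilt about N11-C14, counted from flat, of molecule B goes from about 50° in the form it leaves to about 35° in the transition structure and to about 25° in the form it reaches. What does all this motion cost? The calculation yields a barrier of 19.3 kcal/mol for molecule B. The step of molecule B ends 3.7 kcal/mol above its start, and you then have a return barrier of molecule B of 15.6 kcal/mol. Each molecule has one located transition state here, and more may exist. How far apart do the two climbs sit? From molecule A to molecule B the barrier goes up by 5.0 kcal/mol. Before you pin that step on the amide, go back over the nitrophenyl ring, the indole and the chlorobenzyl group. The molecules differ in more than the groups next to the axis.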